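`N[NH:1][CH2:4][NH:5][CH:3]=O`

At the saddle point the reacting atoms N1, C3, N5 and C4 form a ring of four atoms, and every bond that changes in this step lies in it. The reactant `N[NH:1][CH2:4][NH:5][CH:3]=O` carries a methylene carbon, C4, between two nitrogen atoms: N1, which belongs to the hydrazine end, and N5, which bears the formyl carbon C3. In the products `[NH:5]=[CH2:4]` and `N[NH:1][CH:3]=O` the formyl group stands on N1 and the methylene carbon is left with N5 alone. Reading the two sides against each other gives the list of changes. N1-C3 forms. N5-C3 breaks and C4-N1 breaks. C4-N5 rises to a double bond. The formyl group thus passes from one nitrogen atom to the other while the link between them is released as a small imine.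

The saddle point and the minima on both sides of it were optimised at B3LYP-D3(BJ)/def2-SVP; the two other levels are single points on those structures. Two questions are open. How high is the barrier of this exchange within the ring? How does the number differ from one level to another for this one saddle point? An energy needs its convention: the level is B3LYP-D3(BJ)/def2-SVP in the gas phase and the energies are given in electronic energy, unless something else is named; a barrier is counted from the minimum at the reactant end of the path.

The shifts come before the barriers, each counted from the level of the geometries. For this step, going from B3LYP-D3(BJ)/def2-SVP to M06-2X/def2-TZVP//B3LYP-D3(BJ)/def2-SVP, in electronic energy in the gas phase, moves the barrier, counted from the minimum at the reactant end of the path, by 0.9 kcal/mol, which counts as about the same. With the other level, going from B3LYP-D3(BJ)/def2-SVP to ωB97M-V/def2-TZVP//B3LYP-D3(BJ)/def2-SVP, in electronic energy in the gas phase, moves the barrier, counted from the minimum at the reactant end of the path, by 0.1 kcal/mol, which counts as about the same.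

The barriers themselves stand in the same order of levels: keeping the structures of the saddle point and of the minima on both sides as B3LYP-D3(BJ)/def2-SVP gave them, the barrier in electronic energy above the minimum at the reactant end of the path in the gas phase is 65.3 kcal/mol at B3LYP-D3(BJ)/def2-SVP, 66.2 kcal/mol at M06-2X/def2-TZVP and 65.4 kcal/mol at ωB97M-V/def2-TZVP.

What does the step cost between its two end points? The level of the geometries yields a reaction energy in electronic energy between the minima at the two ends of the path at B3LYP-D3(BJ)/def2-SVP in the gas phase that comes to 13.7 kcal/mol. Next stands a reaction energy in electronic energy between the minima at the two ends of the path at M06-2X/def2-TZVP//B3LYP-D3(BJ)/def2-SVP in the gas phase that comes to 15.0 kcal/mol. The third level returns a reaction energy in electronic energy between the minima at the two ends of the path at ωB97M-V/def2-TZVP//B3LYP-D3(BJ)/def2-SVP in the gas phase that comes to 13.9 kcal/mol.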